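What becomes of these two molecules at their reacting atoms, and how high is the barrier of this step? Let us start from the drawing and the groups that sit on and next to those atoms: `Cl[C:2]1=[CH:1]C[CH:8]=[CH:6]1.O=C[CH:4]=[CH2:9]>>O=C[C@H:4]1[C@@H:1]2C[C@@H:8]([CH:6]=[C:2]2Cl)[CH2:9]1`. As drawn, from left to right, this step is a Diels-Alder reaction. One molecule, `Cl[C:2]1=[CH:1]C[CH:8]=[CH:6]1`, is a five-membered ring holding the double bonds C1-C2 and C6-C8, with an unlabelled methylene between C1 and C8. Chlorine sits on C2, right next to the reacting atom C1, and C1 and C8 each bear one hydrogen. The other molecule, `O=C[CH:4]=[CH2:9]`, carries a formyl group on C4, and C9 is a methylene end. Now the bonds. C1-C4 forms and C8-C9 forms, joining the two molecules at both ends. C1-C2 drops to a single bond, C6-C8 drops to a single bond, and C4-C9 drops to a single bond, while C2-C6 rises to a double bond. At the saddle point the reacting atoms form a ring of six atoms; its shape is endo, with formyl as the reference group, and s-cis. What is new in the product is a bicyclic frame, with the chlorine on the new double bond and the formyl group on a saturated carbon, C4. One level throughout, B3LYP-D3(BJ)/def2-SVP, gas phase, geometries and harmonic frequencies included; in this class two molecules meet at the saddle point; each barrier is taken from the separated molecules. Zero-point energy is what a molecule's vibrations keep at absolute zero; a barrier takes in its change from starting point to saddle point. This step has an electronic barrier of 7.0 kcal/mol; with zero-point energy it stands at 9.2 kcal/mol: a correction of +2.2 kcal/mol. 3,922 of this class's steps give a median correction of +1.7 kcal/mol; their middle four fifths span +1.3 kcal/mol to +2.1 kcal/mol; the step told here lies over that range. An estimate for a further step of the class: its electronic barrier and 1.7 kcal/mol on top, give or take 0.4 kcal/mol; at least four counted steps in five bear that out. This step's own sum, 8.7 kcal/mol, misses the computed 9.2 kcal/mol by 0.5 kcal/mol: outside the margin.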